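`C[CH:7]=[N+:3]=[N-:6].C[C:4](C1CC1)=[S:8]`

Which groups sit on the reacting atoms? As drawn, C7 carries a methyl group and one hydrogen, and C4 carries a methyl group and a cyclopropyl ring. The reaction is `C[CH:7]=[N+:3]=[N-:6].C[C:4](C1CC1)=[S:8]>>C[C@H:7]1[N:3]=[N:6][C@:4](C)(C2CC2)[S:8]1`.

The step drawn here, read from left to right, is a 1,3-dipolar cycloaddition of a diazo compound to a thiocarbonyl group.

What are the two molecules on the left? The diazo compound is a chain of C7, N3 and N6, with C7 doubly bonded to N3 and N3 doubly bonded to N6. It has a formal plus charge on N3 and a formal minus charge on N6. The thiocarbonyl compound is a neutral thioketone, with C4 doubly bonded to S8, and S8 bears no other atom.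

What stands on the right? There is one molecule, built on a ring of five atoms: C7, N3, N6, C4 and S8, closing back to C7. It has no formal charges. C7 and C4 are stereocentres, each drawn with a defined configuration.

Which bonds differ between the two sides? Two bonds form. C7-S8 joins the carbon end of the diazo compound to the sulfur, and N6-C4 joins its terminal nitrogen to the thiocarbonyl carbon. C7-N3 drops to a single bond, and S8-C4 drops to a single bond.

A reaction energy is the difference between the separate, relaxed molecules of the two sides; electronic energies in the gas phase are used throughout; both levels are run on one set of geometries, from B3LYP-D3(BJ)/def2-SVP.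

From B3LYP-D3(BJ)/def2-SVP to B3LYP-D3(BJ)/def2-TZVP this step's reaction energy goes from -29.5 kcal/mol to -26.5 kcal/mol: a shift of +3.0 kcal/mol.

In this class, with 71 steps counted, shifts run from +2.7 kcal/mol to +4.6 kcal/mol in eight cases of ten, with a median of +3.5 kcal/mol; among those counted, this step lies inside that span.

On a further step of the class, the reaction energy at B3LYP-D3(BJ)/def2-TZVP is estimated as the one at B3LYP-D3(BJ)/def2-SVP plus 3.5 kcal/mol, with a margin of 1.1 kcal/mol, that span's farthest reach from its median; it is the shift's spread that the margin measures: how near either level comes to the true value is another matter.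

For this step the rule yields -29.5 kcal/mol plus 3.5 kcal/mol, that is -26.0 kcal/mol, against -26.5 kcal/mol at B3LYP-D3(BJ)/def2-TZVP, 0.5 kcal/mol away, inside the margin. This step's reaction energy is better taken from ωB97M-V/def2-TZVP, which on the same geometries gives -35.9 kcal/mol.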